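`Br[C:8]#[N+:6][O-:2].CC(C)OC(=O)[CH:7]=[CH2:9]>>CC(C)OC(=O)[C@@H:7]1[O:2][N:6]=[C:8](Br)[CH2:9]1`

`Br[C:8]#[N+:6][O-:2].N#CCOC(=O)[CH:7]=[CH2:9]>>N#CCOC(=O)[C@@H:7]1[O:2][N:6]=[C:8](Br)[CH2:9]1`

The pair shown is made of two reactions of a single class: from left to right as drawn, a 1,3-dipolar cycloaddition of a nitrile oxide to an alkene each time.

The isopropyl member and the cyanomethyl member start from the same nitrile oxide: bromine sits on C8, C8 is triple-bonded to N6, and N6 carries a plus charge and is joined to O2, which carries a minus charge. The partner in each is an alkene, C7 double-bonded to C9, with an ester group on C7 and C9 as a methylene end. The right-hand side of each holds one molecule with no formal charges, built round a five-membered ring of C7, O2, N6, C8 and C9. Two new bonds close that ring: C8-C9 forms and O2-C7 forms. As drawn, no link between two atoms is cut completely. C9-C7 drops to a single bond, and C8-N6, triple on the left, is double on the right. The one group changed stands on the single-bonded oxygen of the ester: isopropyl in one member, cyanomethyl in the other. On each side it sits further off from the atoms whose bonds change: C7 carries the carbonyl carbon, that carbon carries the oxygen, and that oxygen carries the changed group.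

The same structures, those optimised in the gas phase, are used in both media; only the medium changes; the reaction energies stay electronic and at B3LYP-D3(BJ)/def2-SVP; a difference of 1.0 kcal/mol or less is too close to call; above that, the lower reaction energy is the more negative or less positive one; both reaction energies are defined alike: the difference between the separate, relaxed molecules of the two sides, with the left-hand side subtracted.

The reaction energies in the gas phase are -47.7 kcal/mol (the isopropyl member) and -46.4 kcal/mol (the cyanomethyl member); the two differ by 1.3 kcal/mol, with the isopropyl member the lower.

The isopropyl member has a reaction energy of -47.9 kcal/mol in a conductor-like polarizable continuum model of toluene, the cyanomethyl member one of -46.6 kcal/mol: a difference of 1.3 kcal/mol, and the isopropyl member lies lower.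

Subtracting the isopropyl member's reaction energy from the cyanomethyl member's gives the energy of a formal exchange: the cyanomethyl member's reaction forwards, the isopropyl member's backwards.

On going from the gas phase to the conductor-like model of toluene the reaction energy of the isopropyl member shifts by -0.2 kcal/mol, the one of the cyanomethyl member by -0.2 kcal/mol: the difference stays at +1.3 kcal/mol, the same to the tenth.

For this class the count runs over 865 pairs, which draw on 961 reactions: signs aside, the median is 0.4 kcal/mol for a reaction energy's shift and 0.3 kcal/mol for a difference's change, and 0.7 kcal/mol bounds the change in eight pairs out of ten; 624 pairs can be ranked in the gas phase, and in the conductor-like model of toluene the ranking is unchanged in 589, reversed in none and lost, as too close, in 35; that count includes this pair.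

On a further pair from this class, take the difference as it stands in the gas phase and use that value in the conductor-like model of toluene: eight pairs out of ten stay within 0.7 kcal/mol; the lower member stays the lower in 589 of 624 pairs that can be ranked; the 0.3 kcal/mol of a difference compares with 0.4 kcal/mol for a reaction energy on its own: larger, though not double; whether the continuum model is right in itself, these counts do not say.

The rule holds exactly here: the difference is the same to the tenth at both settings; in the gas phase as in the conductor-like model of toluene, the lower reaction energy belongs to the isopropyl member.

How often such an estimate holds was counted on some computed cases of the class; for further cases it may hold less often.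

B3LYP-D3(BJ)/def2-SVP puts the gas-phase reaction energies too high: on the same geometries ωB97M-V/def2-TZVP gives -55.2 kcal/mol for the isopropyl member and -54.0 kcal/mol for the cyanomethyl member.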